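Faced with `[N-:1]=[N+:3]=[O:5].CC(C)C[C:4]1=[CH:6]CCC1>>CC(C)C[C@:4]12CCC[C@H:6]1[N:1]=[N:3][O:5]2`, the forecaster thought that the dipole would be a poor one. Before we follow that thought, read the drawing with me. As drawn, from left to right, this step is a 1,3-dipolar cycloaddition of nitrous oxide to an alkene. Partner A is `[N-:1]=[N+:3]=[O:5]`, which bears N1, N3 and O5, and partner B is `CC(C)C[C:4]1=[CH:6]CCC1`, which bears C4 and C6. C4 carries the isobutyl group and C6 carries one hydrogen, and both stand in the cyclopentene ring. What has to change? Two bonds form, O5-C4 and N1-C6. C4-C6 drops to a single bond, and O5-N3 drops to a single bond. The product holds a new ring of five atoms, fused to the old cyclopentane ring.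

How hard should that be? The forecaster reasoned that bending the linear unit of N1, N3 and O5 would cost a great deal. The forecaster argued that neither end of that unit would be a strong nucleophile or electrophile toward a simple alkene. The forecaster reasoned that partner B offered no polarizing substituent to ease the climb. Tying a ring and a dipole into a tight bicyclic arrangement was expected to add an entropic penalty. The forecaster inferred its figure for the barrier from those costs.

And which end should go where? The forecaster reasoned that N1 was the more nucleophilic end (probably a mistake, since in nitrous oxide that end is the oxygen) and would go to the less substituted carbon C6. The forecaster thought that O5 would be directed to the more substituted carbon C4. The isobutyl group at C4 was expected to delay the approach of the oxygen, and that should leave the O5-C4 contact the longer of the two. The forecaster judged that partial bond formation at both ends would make the transition state central.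

Now open the calculation, and take the shape of the path to begin with. The path has a single stage. So there is one saddle point to look at, and you can put a ruler on it. The optimised structure has N1-C6 measuring 2.02 Å at the transition state. The forecast of 2.15 Å for N1-C6 turned out 0.13 Å too long, which counts as a hit. Move across to the oxygen end of the dipole, where the saddle point has O5-C4 measuring 2.17 Å. The forecast of 2.40 Å for O5-C4 turned out 0.23 Å too long. Where do these contacts end up? The ring then closes with N1-C6 measuring 1.48 Å at the product end of the path and O5-C4 measuring 1.46 Å.

Next, the energies, and one convention for all of them: energies are given in free energy (low modes after Grimme, 1 M) at ωB97M-V/def2-TZVP//B3LYP-D3(BJ)/def2-SVP in the gas phase and a barrier is counted from the complex of the two partners, unless something else is named. What does it cost to bend each partner into its transition-state shape? The electronic distortion energy of partner A at B3LYP-D3(BJ)/def2-SVP in the gas phase, 34.0 kcal/mol, is larger than that of partner B, 8.4 kcal/mol. Between the two bent partners the calculation finds an electronic interaction energy of -22.0 kcal/mol between the two distorted partners at the transition state at B3LYP-D3(BJ)/def2-SVP in the gas phase. Where do the frontier orbitals stand? Partner B brings the HOMO of partner B at -6.3 eV at B3LYP-D3(BJ)/def2-SVP, and partner A brings the LUMO of partner A at -0.5 eV at B3LYP-D3(BJ)/def2-SVP. The gap from the HOMO of partner A to the LUMO of partner B at B3LYP-D3(BJ)/def2-SVP, 10.0 eV, is larger than the gap from the HOMO of partner B to the LUMO of partner A at B3LYP-D3(BJ)/def2-SVP, 5.8 eV. What happens when a continuum surrounds the molecules? The barrier, counted from the separated molecules, falls by 1.5 kcal/mol on the way from the gas phase into the SMD (solvation model based on density) continuum model of acetonitrile, at B3LYP-D3(BJ)/def2-SVP, in electronic energy.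

So how high is the climb itself? One set of structures, the saddle point and the minima on both sides as optimised at B3LYP-D3(BJ)/def2-SVP, gives a barrier in free energy (low modes after Grimme, 1 M) above the complex of the two partners in the gas phase of 27.7 kcal/mol at B3LYP-D3(BJ)/def2-SVP, 31.7 kcal/mol at M06-2X/6-311+G(d,p), 31.3 kcal/mol at ωB97X-D/6-311+G(d,p), 31.8 kcal/mol at ωB97X-D/def2-SVP and 31.9 kcal/mol at ωB97M-V/def2-TZVP. The blind forecast of 33.0 kcal/mol for the barrier in free energy (low modes after Grimme, 1 M) above the complex of the two partners at ωB97M-V/def2-TZVP//B3LYP-D3(BJ)/def2-SVP in the gas phase turned out 1.1 kcal/mol too high, which counts as a hit. And where does the step end? Over the whole path you get a reaction energy that comes to -6.5 kcal/mol in free energy (low modes after Grimme, 1 M) between the minima at the two ends of the path at ωB97M-V/def2-TZVP//B3LYP-D3(BJ)/def2-SVP in the gas phase.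

One question remains: how far along the path does the saddle point stand? For this you need one more convention: charges are IAO charges and bond orders are Wiberg bond orders in the IAO basis, at B3LYP-D3(BJ)/def2-SVP. Take the new bonds to begin with. O5-C4 has covered 31% of the way to its product bond order at the transition state. N1-C6 has covered 44% of the way to its product bond order. The bond order of O5-C4 at the transition state, 0.28, is smaller than that of N1-C6, 0.43. What about the bonds that were there at the start? The saddle point has a bond order of 1.39 for O5-N3 at the transition state, a bond order of 1.43 for C4-C6 and a bond order of 2.08 for N1-N3. Now look at the two carbons of partner B. You can follow C4 with a charge of 0.01 e at the reactant end of the path and set it beside C4 with a charge of 0.09 e at the transition state. On its ring neighbour the pair is C6 with a charge of -0.17 e at the reactant end of the path and C6 with a charge of -0.13 e at the transition state. How evenly do the two new bonds share the work? The structure has a synchronicity of 0.83 at the transition state. The two forming bonds have made 37% of their change in bond order on average at the transition state. The blind forecast that the transition state would be central does not hold: the transition state is early.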